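In `C[C:9](C)=[CH2:7].[H]/N=C(\N)[CH:1]=O>>[H]/N=C(\N)[C:1](=O)[CH2:7][CH:9](C)C` the bonds to make are C7-C1 and C9-H1, the bond to break is C1-H1, and C9-C7 is the double bond given up. In this step a carbon-carbon bond forms, a carbon-hydrogen bond forms, a carbon-hydrogen bond breaks and a carbon-carbon double bond becomes a single bond; the steps of its class, steps that start from two molecules, taken from a public data set and computed anew, all share this pattern of bonds between the same elements. Membership goes by the changing bonds and by which of them share an atom, not by what else the molecules bear; the largest member has 10 non-hydrogen atoms.

One molecule, `[CH2:7]=[C:9](C)C`, is isobutene, a plain alkene: C7 is its methylene end, and C9 carries two methyl groups and no hydrogen. The other, `[H]/N=C(\N)[CH:1]=O`, is an aldehyde built on an amidine. Its carbonyl carbon C1 carries the oxygen, the hydrogen H1 and the amidine carbon, and that amidine carbon bears an imine nitrogen with its hydrogen and an amino group. H1 passes from C1 to the substituted alkene carbon C9, and the methylene end C7 goes onto C1 in the same step. At the saddle point the reacting atoms C1, H1, C9 and C7 form a ring of four atoms. The product `[H]/N=C(\N)[C:1](=O)[CH2:7][CH:9](C)C` is a ketone with an isobutyl group: C1 now bears the methylene C7 in place of H1, and C9 bears the former H1, its two methyl groups and C7.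

The geometries come from B3LYP-D3(BJ)/def2-SVP; the barriers, electronic energies in the gas phase, count from the separated molecules. At M06-2X/def2-TZVP this step's barrier is 39.8 kcal/mol, at ωB97M-V/def2-TZVP 39.4 kcal/mol: a move by -0.4 kcal/mol. Eight of ten of the 86 steps of its class computed alike show a move between -1.8 kcal/mol and +0.8 kcal/mol, with a median of -0.3 kcal/mol: this step lies inside that span. A small median move, -0.3 kcal/mol: the allowance is what to mind; the barrier at ωB97M-V/def2-TZVP of a next step computed alike is estimated by its barrier at M06-2X/def2-TZVP with the class's median added, give or take 1.5 kcal/mol: eight of ten or more of the counted steps lay inside. With nothing added this step's barriers at M06-2X/def2-TZVP and at ωB97M-V/def2-TZVP lie 0.4 kcal/mol apart; the class's median added gives a sum of 39.5 kcal/mol, 0.1 kcal/mol away: within the allowance. The 86 steps counted include this step.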